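Bonds to make and unmake, by label, all read from this scheme: `FC(F)[C:8]#[N+:7][S-:1].CN(c1ccccc1)[C:6]#[N:4]>>CN(c1ccccc1)[c:6]1[s:1][n:7][c:8](C(F)F)[n:4]1`. The step drawn here, read from left to right, is a 1,3-dipolar cycloaddition of a nitrile sulfide to a nitrile.

Two bonds form, C8-N4 and S1-C6. Nothing breaks outright: C8-N7 and N4-C6 are triple bonds in the reactants and stay in the product as ring bonds, each with its order down. Now the partners, one at a time. The nitrile sulfide `FC(F)[C:8]#[N+:7][S-:1]` is a three-atom chain: C8, N7, S1, in that sequence. N7 carries the formal plus charge and S1 the formal minus charge, with C8 and S1 as the two chain ends. C8 has one substituent, a difluoromethyl group, whose carbon holds two fluorines and one hydrogen. The nitrile `CN([C:6]#[N:4])c1ccccc1` offers a two-atom unit, C6 and N4. N4 is the bare end, with nothing on it beyond C6. C6 bears an amine nitrogen, and that nitrogen carries a methyl group and a phenyl group. Neither substituent takes part in a bond change; each stays on its carbon. Note the pairing as drawn: chain end C8 goes to N4, chain end S1 goes to C6. N7 takes no new partner and stays bonded to S1. The product `CN(c1ccccc1)[c:6]1[n:4][c:8](C(F)F)[n:7][s:1]1` is a neutral five-membered ring of S1, N7, C8, N4 and C6, with the formal charges gone; C8 now bears the difluoromethyl group as a ring atom, and C6 holds both S1 and the amine nitrogen.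

Counted from the separated molecules: electronic energies, gas phase, geometries from B3LYP-D3(BJ)/def2-SVP throughout. The barrier of this step: 2.3 kcal/mol at B3LYP-D3(BJ)/def2-SVP; 5.6 kcal/mol at B3LYP-D3(BJ)/def2-TZVP; the move, +3.3 kcal/mol. Over 30 steps of the class, computed alike, that change has a median of +3.0 kcal/mol; its middle eight tenths run from +2.1 kcal/mol to +3.5 kcal/mol: this step lies inside that span. A next step of this class computed alike: its barrier at B3LYP-D3(BJ)/def2-SVP plus the class's median, give or take 0.9 kcal/mol, is what to expect at B3LYP-D3(BJ)/def2-TZVP: it held in eight of ten or more of these steps. For this step the sum is 5.3 kcal/mol and the barrier at B3LYP-D3(BJ)/def2-TZVP 5.6 kcal/mol: 0.3 kcal/mol apart, within the allowance; taken as it is, the barrier at B3LYP-D3(BJ)/def2-SVP misses that at B3LYP-D3(BJ)/def2-TZVP by 3.3 kcal/mol; this step is one of the 30 steps counted.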